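`O=[N+]([O-])c1ccc([N:4]=[N+:1]=[N-:5])cc1.COC(=O)[C:6]#[N:8]`

Structures first, one atom at a time. The azide chain runs N4, N1, N5. N4 is the inner end, and it carries the aryl ring. That ring has a nitro group para to N4. N1 is the central nitrogen, drawn with a formal plus charge. N5 is the outer end, drawn with a formal minus charge, and it carries nothing else. N1-N5 is drawn as a double bond. Now the other molecule. C6 and N8 are the two atoms of the cyano group, and C6-N8 is drawn as a triple bond. C6 carries the ester group, a methyl ester joined through its carbonyl carbon. N8 is bare: its only neighbour is C6.

Here is the whole step as drawn: `O=[N+]([O-])c1ccc([N:4]=[N+:1]=[N-:5])cc1.COC(=O)[C:6]#[N:8]>>COC(=O)[c:6]1[n:4](-c2ccc([N+](=O)[O-])cc2)[n:1][n:5][n:8]1`.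

As drawn, from left to right, this step is a 1,3-dipolar cycloaddition of an organic azide to a nitrile.

I read the right-hand side next. The ester group stays on C6. The aryl ring stays on N4. The nitro group is untouched. I walk around the new ring: C6, N4, N1, N5, N8, and back to C6. That ring has five members, four of them nitrogen. So two bonds form, N4-C6 and N5-N8. The substituted end of the azide goes to the carbon that bears the ester group. The bare end of the azide goes to the bare nitrogen. Those are the two bonds I will track.

I fix my terms now. The level is B3LYP-D3(BJ)/def2-SVP in the gas phase and the energies are given in electronic energy, unless something else is named; a barrier is counted from the complex of the two partners. Charges are IAO charges and bond orders are Wiberg bond orders in the IAO basis. The path has a single stage.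

I take up the computed path and look at N4-C6 and N5-N8. 25% into the stretch of the path in which the bonds change, the electronic energy at B3LYP-D3(BJ)/def2-SVP in the gas phase stands at 22.0 kcal/mol above the complex of the two partners; N4-C6 is 2.12 Å long (bond order 0.21), N5-N8 is 2.22 Å long (0.19).

Where does the transition state lie? The transition state lies at 43% of the stretch of the path in which the bonds change.

How high is that saddle point? For this climb the calculation gives a barrier in electronic energy above the complex of the two partners at B3LYP-D3(BJ)/def2-SVP in the gas phase that comes to 25.7 kcal/mol. Right beside it stands a barrier in electronic energy above the complex of the two partners at ωB97M-V/def2-TZVP//B3LYP-D3(BJ)/def2-SVP in the gas phase that comes to 28.8 kcal/mol.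

How far have the bond changes come at the saddle point? Judged by how far the bond changes have come at the transition state, 31% on average (under 40% early, over 60% late), the transition state is early; the per cent of the stretch says where it lies on the way, which is another measure.

Then I look again at N4-C6 and N5-N8. 73% into the stretch of the path in which the bonds change, the electronic energy at B3LYP-D3(BJ)/def2-SVP in the gas phase stands at 9.2 kcal/mol above the complex of the two partners; N4-C6 is 1.55 Å long (bond order 0.91), N5-N8 is 1.75 Å long (0.83). At 73% of that stretch the path is not yet at its end: the energy there lies 29.9 kcal/mol above the minimum at the product end of the path. Across the whole step I have a reaction energy in electronic energy between the minima at the two ends of the path at B3LYP-D3(BJ)/def2-SVP in the gas phase that comes to -20.7 kcal/mol.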